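Notes on one step: `Cn1cncc1/C=C/C(/[CH:2]=[CH:7]/c1n(C)cnc1)=O.[CH:9]1C[CH:5]=[CH:6][CH:8]=1>>c1ncn(c1[C@@H:7]1[C@H:9]2[CH:8]=[CH:6][C@@H:5]([C@H:2]1C(/C=C/c1cncn1C)=O)C2)C`.

The forecaster thought the ketone should activate the C2-C7 alkene only moderately. It reasoned that the methylimidazolyl ring on C7 should donate into the enone and reduce its electrophilicity. The forecaster assumed the step would also have to give up the conjugation running from that ring through the alkene to the carbonyl group. The substitution at C7 should add a further demand compared with a simple vinyl ketone. The forecaster concluded the barrier should exceed that of an unsubstituted enone. It also pictured the cyclopentadiene lying well against the large flat polar substrate. The forecaster reasoned that this contact would add to the barrier even if much of it lasted to the transition state.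

On the geometry, the forecaster argued that the carbonyl group should polarize the alkene and make C7 the electrophilic end. It expected the larger coefficient in the lowest empty orbital to lie on C7 too. From that it expected C7-C9 to be the shorter new bond at the saddle point. The gap between the two new bonds should be moderate. The forecaster reasoned that the lack of a Lewis acid or protonation would keep it moderate. It also thought the ring and the substitution at C7 would work against early bonding at that carbon.

Now the drawing itself. The substrate is a ketone with a vinyl arm on each side, and each arm ends in a methylimidazolyl ring. C2 is bonded to the carbonyl carbon, and C7 carries a ring. The second arm looks the same in reactant and product. The cyclopentadiene is a five-membered ring with two double bonds. C9-C8 and C6-C5 are those double bonds, and the methylene carbon joins C9 to C5. C7-C9 and C2-C5 form. C7-C2 becomes single, as do C9-C8 and C6-C5, and C8-C6 turns into a double bond.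

This is a Diels-Alder reaction.

The source of both geometries and energies is the neural network potential OrbMol v2. The potential was fitted to ωB97M-V/def2-TZVPD. A small network trained on similar steps at the potential's target DFT level corrected geometries and energies alike.

For the energies, the scale is gas-phase electronic energy, from the complex of both partners.

The reactants here face an 18.4 kcal/mol barrier. The start is one located arrangement of the partners, in one conformer, which need not be the lowest.

The blind guess of 20.0 kcal/mol for the barrier lies 1.6 kcal/mol over the calculated value.

For the step as a whole the computation returns a -19.2 kcal/mol reaction energy, between the two end minima.

Now the bonds themselves. Bond orders (Wiberg) and charges stem from GFN2-xTB.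

Charge comes next: the substrate has taken up electron density at the transition state, and the cyclopentadiene has given up electron density at the saddle point.

The saddle point shows a C7-C9 bond order of 0.36 in the transition structure and a C2-C5 bond order of 0.27. In the double bond of the substrate there is a C7-C2 bond order of 1.40. Around the cyclopentadiene ring sit a C9-C8 bond order of 1.44, a C8-C6 bond order of 1.40 and a C6-C5 bond order of 1.49.

As a yardstick for the two new bonds, the product has C7-C9 measuring 1.57 Å in the path's last minimum and a C2-C5 distance of 1.57 Å at the product end of the path.

Back at the transition state comes a C7-C9 distance of 2.12 Å at the saddle point.

The forecast of 2.16 Å for C7-C9 is 0.04 Å longer than the calculated value.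

The other new bond shows C2-C5 measuring 2.29 Å at the saddle point.

The guess of 2.36 Å for C2-C5 is 0.07 Å longer than the calculated value. The carbonyl group on the alkene lies under the diene (endo), and the other approach is not told here.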